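What could the forecaster see? It had the structures and the bonds that change. It had no energy, no length and no charge from any calculation. The step as drawn is this: `[BH3-:1][NH3+:4].C[C@H](c1ccccc1Cl)[CH:3]=[O:8]>>[BH2:1][NH2:4].C[C@H](c1ccccc1Cl)[CH2:3][OH:8]`.

The step drawn here, read from left to right, is a transfer of two hydrogens from an amine borane to a carbonyl group. Partner A is `[BH3-:1][NH3+:4]`, which bears B1, N4, H4 and H1, and partner B is `C[C@@H]([CH:3]=[O:8])c1ccccc1Cl`, which bears C3 and O8.

I read the drawing before anything else. B1 carries H1, N4 carries H4, and B1 and N4 are joined. C3 is a carbonyl carbon with a double bond to O8. C3 also carries one hydrogen and a carbon that bears a methyl group and a chlorophenyl ring. Two bonds form: H4-O8 and H1-C3. Two bonds break: H4-N4 and B1-H1. C3-O8 drops to a single bond. That much is certain from the structures.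

Now I retell the forecaster's reasoning. The forecaster reasoned that the hydrogens on B1 would be hydridic. It reasoned that the hydrogens on N4 would be protic. It expected one cyclic movement with no charged intermediate. The forecaster assumed that the groups on the carbon next to C3 would leave C3 accessible. It argued that two molecules locked into one rigid ring should pay an entropic penalty in free energy. The forecaster guessed one figure for the barrier above the separated molecules. It pictured H1 near the midpoint between B1 and C3. The forecaster inferred that the transition state would be central. It guessed one length for B1-H1 and one for H1-C3.

I turn to the calculation. Energies are given in free energy (harmonic, 1 M) at ωB97M-V/def2-TZVP//B3LYP-D3(BJ)/def2-SVP in the gas phase, unless something else is named, and a barrier is counted from the separated molecules. The height of the climb is my opening question. In the calculation, the barrier in free energy (harmonic, 1 M) above the separated molecules in the gas phase, always with the saddle point and the minima on both sides as optimised at B3LYP-D3(BJ)/def2-SVP, comes to 6.6 kcal/mol at B3LYP-D3(BJ)/def2-SVP, 10.0 kcal/mol at M06-2X/6-311+G(d,p), 10.5 kcal/mol at M06-2X/6-31G(d), 7.4 kcal/mol at PBE0-D3(BJ)/def2-TZVP and 13.2 kcal/mol at ωB97M-V/def2-TZVP. The blind forecast of 27.0 kcal/mol for the barrier in free energy (harmonic, 1 M) above the separated molecules at ωB97M-V/def2-TZVP//B3LYP-D3(BJ)/def2-SVP in the gas phase came out 13.8 kcal/mol too high.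

I stay with the energy for one more step. The whole reaction carries a reaction energy in free energy (harmonic, 1 M) between the separate, relaxed molecules of the two sides at ωB97M-V/def2-TZVP//B3LYP-D3(BJ)/def2-SVP in the gas phase that comes to -21.8 kcal/mol.

Next I want the cost of shape. The electronic distortion energy of partner B at B3LYP-D3(BJ)/def2-SVP in the gas phase, 16.0 kcal/mol, is smaller than that of partner A, 18.1 kcal/mol. Against those costs stands an electronic interaction energy of -38.0 kcal/mol between the two distorted partners at the transition state at B3LYP-D3(BJ)/def2-SVP in the gas phase.

Now the geometry. The saddle point has a single imaginary frequency of 695i cm-1, and the path has a single stage. I take the bond that H1 leaves. The path opens with a B1-H1 distance of 1.23 Å at the reactant end of the path. The optimised structure then has a B1-H1 distance of 1.37 Å at the transition state. The forecast of 1.38 Å for B1-H1 came out 0.01 Å too long, which counts as a hit.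

Now the receiving end, H1-C3. Here I read an H1-C3 distance of 1.39 Å. The forecast of 1.40 Å for H1-C3 came out 0.01 Å too long, which counts as a hit.

H4 is the other traveller. Its two contacts in the optimised structure are an H4-N4 distance of 1.13 Å and an H4-O8 distance of 1.40 Å.

I want bond orders and charges next. The charges are IAO charges and the bond orders are of Wiberg's kind, in the IAO basis, at B3LYP-D3(BJ)/def2-SVP. Charge moves between the molecules: partner A has given up 0.28 e of charge at the transition state, and partner B has taken up 0.28 e of charge at the transition state. At the carbonyl oxygen I set two values side by side: O8 with a charge of -0.38 e at the reactant end of the path, then O8 with a charge of -0.55 e at the transition state. At boron I do the same: B1 with a charge of -0.35 e at the reactant end of the path, then B1 with a charge of -0.16 e at the transition state. The carbonyl bond stands at a C3-O8 bond order of 1.39, and the boron-nitrogen bond at a B1-N4 bond order of 0.91.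

One question remains: how far has each bond come? B1-H1 has made 47% of its change in bond order, and H1-C3 has made 45% of its change in bond order. For the bonds to H4, H4-O8 has made 28% of its change in bond order, and H4-N4 has made 27% of its change in bond order. The four forming and breaking bonds have made 37% of their change in bond order on average. The blind forecast that the transition state would be central does not hold: the saddle point is early.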